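The reactant `C=[C:3]([N:9]=[C:7](C)[CH3:5])[C:4](=O)O` carries three substituents on C3: a terminal methylene group, the carboxyl carbon C4 with its two oxygens, and the imine nitrogen N9. N9 is doubly bonded to C7, and C7 bears two methyl groups, one of which is C5 with the hydrogen H5. The products are `C=[C:3]=[N:9][C:7](=[CH2:5])C` and `O=[CH:4]O`. As drawn, C4-H5 forms, while C5-H5 breaks and C4-C3 breaks. Within the remaining skeleton, C5-C7 rises to a double bond, C7-N9 drops to a single bond, and C3-N9 rises to a double bond. The reacting atoms C4, C3, N9, C7, C5 and H5 make up a ring of six atoms at the transition state.

From the structures alone, the forecaster pictured a cyclic group transfer in which the carboxyl carbon departs and picks up the methyl hydrogen in the same motion. The forecaster judged the carboxyl carbon to be a poor recipient of a hydrogen and, mistakenly, the methyl group to be unactivated (the adjacent imine in fact activates it), so the climb was expected to exceed that of a plain hydrocarbon analogue. On the sequence, the forecaster reasoned that C4-C3 is the weaker of the two breaking bonds (probably a mistake: a vinyl–carboxyl bond is normally stronger than an imine-activated C-H bond, though here the imine may weaken C4-C3 too) and that its cleavage should build the cumulated character at C3 and N9. The light hydrogen was expected to move once its acceptor had come into place, so that C4-C3 would change before C5-H5. The forecaster argued that two strong bonds break while the stabilised product framework would appear only at the end, so the transition state should be central. It reasoned that the whole change would run in one stage, with no pause on the way.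

Two conventions are needed to follow the computed path. For the energies, the level is B3LYP-D3(BJ)/def2-SVP in the gas phase and the energies are given in electronic energy, unless something else is named; a barrier is counted from the minimum at the reactant end of the path. For the extent of bonding, the bond orders are of Wiberg's kind, in the IAO basis.

The place to look near the top of the profile is the hydrogen H5 between its two carbons, and the separation of the carboxyl carbon from C3. There, 52% into the stretch of the path in which the bonds change, the electronic energy at B3LYP-D3(BJ)/def2-SVP in the gas phase stands at 71.3 kcal/mol above the minimum at the reactant end of the path; C4-H5 is 1.34 Å long (bond order 0.47), C5-H5 is 1.44 Å long (0.41), C4-C3 is 2.08 Å long (0.37). The summit itself is found close by: the transition state lies at 53% of the stretch of the path in which the bonds change. The calculation finds a 71.5 kcal/mol barrier in electronic energy above the minimum at the reactant end of the path at B3LYP-D3(BJ)/def2-SVP in the gas phase. A single-point refinement on the same geometry yields a 76.9 kcal/mol barrier in electronic energy above the minimum at the reactant end of the path at ωB97M-V/def2-TZVP//B3LYP-D3(BJ)/def2-SVP in the gas phase. On the height, the blind forecast of 47.0 kcal/mol for the barrier in electronic energy above the minimum at the reactant end of the path at B3LYP-D3(BJ)/def2-SVP in the gas phase was 24.5 kcal/mol too low.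

How are the three bond changes distributed along the path? Each has its own midpoint. C4-C3 is half changed at 45% of the stretch of the path in which the bonds change; C5-H5 is half changed at 49% of that stretch; C4-H5 is half changed at 51% of that stretch. Concerning the sequence, the blind forecast that C4-C3 would change before C5-H5 along the path stays open: the calculation does not settle it. The forecast that the path would run in one stage holds: along the path the bonds change in one stage. As to the location of the saddle point, the forecast that the transition state would be central does not hold: judged by how far the bond changes have come, the transition state is late.

What remains to be inspected is the product end, where formic acid and the cumulated fragment separate; the quantities to read are the C4-H5 length and the residual bond orders of the two severed bonds. Toward the close of the bond-changing stretch, 96% into the stretch of the path in which the bonds change, the electronic energy at B3LYP-D3(BJ)/def2-SVP in the gas phase stands at 52.5 kcal/mol above the minimum at the reactant end of the path; C4-H5 is 1.10 Å long (bond order 0.84), C5-H5 is 1.87 Å long (0.06), C4-C3 is 2.46 Å long (0.05).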